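Take the reaction as drawn, `[CH:5]#[N+:7][NH-:9].COC(OC)[CH:4]=[CH2:3]>>COC(OC)[C@H:4]1[CH:5]=[N:7][NH:9][CH2:3]1`, and look at what sits on the reacting atoms. What does the small partner carry? Nothing but hydrogen: `[CH:5]#[N+:7][NH-:9]` is a chain of three atoms, C5, N7 and N9, with one hydrogen on C5 and one on N9. N7 bears the formal plus charge, N9 bears the formal minus charge, and C5-N7 is drawn as a triple bond. Now the other partner, `[CH2:3]=[CH:4]C(OC)OC`. Its double bond runs from C3, a methylene end, to C4, and C4 holds one hydrogen and a dimethoxymethyl group. That group stands right next to the reacting atoms: its central carbon is joined to C4 and carries two methoxy groups and a hydrogen, and neither oxygen takes part in any bond change.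

What has to happen to get from one side to the other? The two ends of the chain must meet the two ends of the double bond, and the drawing tells you which goes where. C5 ends up on C4, the carbon with the group, and N9 ends up on C3, the methylene end. So two bonds form, C5-C4 and N9-C3. C4-C3 drops to a single bond. C5-N7 is a double bond in the product, and the formal charges on N7 and N9 are gone. What comes out is a neutral ring, `COC(OC)[C@H:4]1[CH:5]=[N:7][NH:9][CH2:3]1`, made of three carbons and two nitrogens, with the dimethoxymethyl group on C4 and the hydrogen still on N9. On the way there the step passes a saddle point at which the reacting atoms form a ring of five atoms. How high is that saddle point?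

Each number in a solvent rests on single points at the gas-phase geometries, in electronic energy at B3LYP-D3(BJ)/def2-SVP, and is set against the gas phase; the barrier is counted from the complex of the two partners; up to 0.5 kcal/mol counts as about the same. For this step the calculation gives a barrier of 11.5 kcal/mol in the gas phase. Acetonitrile raises the barrier by 0.8 kcal/mol in the conductor-like model and raises it by 0.7 kcal/mol in SMD. Toluene raises the barrier by 0.4 kcal/mol in the conductor-like model and raises it by 0.1 kcal/mol in SMD: both count as about the same as in the gas phase. Acetonitrile and toluene leave the barrier about where the other does, 0.4 kcal/mol apart, both in the conductor-like model. By charge is meant the IAO charge. The labelled atoms are C5, N7 and N9 of the chain and C3 and C4 of the double bond: C5-C4 and N9-C3 form at them, C4-C3 drops to a single bond, and C5-N7 goes from triple to double as drawn. Signs aside, the labelled atoms bear 0.20 e less charge at the transition state than at the reactant end of the path. Take 100 steps computed alike whose labelled atoms bear over 0.10 e less charge, signs aside, at the transition state: acetonitrile in the conductor-like model lowers the barrier in 31 of them, leaves it about the same in 36 and raises it in 33; this step is among the 33 with the higher barrier; in SMD acetonitrile raises this step's barrier.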